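The question is which bonds change in `CC(C)(C)C[S:3][O:6][CH2:5][C:2]#[CH:9]>>CC(C)(C)C[S@:3]([CH:9]=[C:2]=[CH2:5])=[O:6]`, and how large the barrier of this step is.

C9-S3 has to be made and C5-O6 has to be broken; these two are the only bonds that appear or vanish between the two drawings. As drawn, from left to right, this step is a [2,3]-sigmatropic rearrangement of a propargylic sulfenate to an allenyl sulfoxide. One molecule goes in and one comes out, with the same atoms on both sides, and both structures are drawn without formal charges.

The reactant, `[CH:9]#[C:2][CH2:5][O:6][S:3]CC(C)(C)C`, is an open chain with no ring. S3 carries two single bonds, one to O6 and one to the methylene carbon of a neopentyl group, whose quaternary carbon bears three methyl groups. O6 is joined to S3 on one side and to the methylene carbon C5 on the other. C5 is attached to C2, and C2 is joined by a triple bond to the terminal carbon C9, which bears one hydrogen. The atoms S3, O6, C5, C2 and C9 thus make a chain of five, and the new bond joins its two ends. The neopentyl group stands on S3 on both sides of the arrow, and its own bonds stay as drawn.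

Three further bonds change their order. C2-C5 rises to a double bond. C9-C2 drops from a triple bond to a double bond. O6-S3 rises to a double bond. At the saddle point the reacting atoms S3, O6, C5, C2 and C9 form a ring of five atoms.

The product, `[CH2:5]=[C:2]=[CH:9][S@:3](=[O:6])CC(C)(C)C`, has two new features: an allene unit with C2 at its centre and a methylene end at C5, and a sulfur S3 that now bears a double-bonded oxygen, the neopentyl methylene and C9, and is drawn as a stereocentre.

The geometries come from B3LYP-D3(BJ)/def2-SVP; the barriers, electronic energies in the gas phase, count from the reactant at its lowest located minimum. At B3LYP-D3(BJ)/def2-SVP this step's barrier is 22.5 kcal/mol, at ωB97M-V/def2-TZVP 23.1 kcal/mol: a move by +0.6 kcal/mol. Over 66 steps of the class, computed alike, that change has a median of +1.5 kcal/mol; its middle eight tenths run from +0.2 kcal/mol to +2.8 kcal/mol: this step lies inside that span. What to allow for on a next step of this class computed alike: 1.3 kcal/mol around the barrier at B3LYP-D3(BJ)/def2-SVP with the class's median added, as in eight of ten or more of these steps. On this step itself 22.5 kcal/mol with the median added gives 24.0 kcal/mol, 0.9 kcal/mol from the 23.1 kcal/mol at ωB97M-V/def2-TZVP: within that allowance; taken as it is, the barrier at B3LYP-D3(BJ)/def2-SVP misses that at ωB97M-V/def2-TZVP by 0.6 kcal/mol; this step is itself among the 66 steps counted.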